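Start with what sits on the reacting atoms. One partner is `C=CC/[N+:3]([O-:1])=[CH:5]/c1ccccc1`, a nitrone. Its oxygen, O1, carries the formal minus charge and is bonded to N3, which carries the formal plus charge and an allyl group. N3 is double-bonded to C5, and C5 bears a phenyl ring and one hydrogen. The other partner is propyne, `C[C:4]#[CH:7]`. Its triple bond runs between C4, which bears the methyl group, and C7, which bears only a hydrogen. As drawn, the allyl double bond stays untouched on both sides.

The two ends of the nitrone, O1 and C5, can meet the two ends of the alkyne in two ways. One way is drawn as `C=CC/[N+:3]([O-:1])=[CH:5]/c1ccccc1.C[C:4]#[CH:7]>>C=CC[N:3]1[O:1][CH:7]=[C:4](C)[C@H:5]1c1ccccc1`. Here C5-C4 forms and O1-C7 forms, and the methyl-bearing carbon ends up bonded to the phenyl-bearing carbon in `C=CCN1OC=C(C)[C@H]1c1ccccc1`. This is the substituted carbon at carbon path. The other way is `C=CC/[N+:3]([O-:1])=[CH:5]/c1ccccc1.C[C:4]#[CH:7]>>C=CC[N:3]1[O:1][C:4](C)=[CH:7][C@H:5]1c1ccccc1`. Here C5-C7 forms and O1-C4 forms, and the methyl-bearing carbon ends up bonded to oxygen in `C=CC[N:3]1[O:1][C:4](C)=[CH:7][C@H:5]1c1ccccc1`. This is the substituted carbon at oxygen path. On both paths C5-N3 drops to a single bond, and C4-C7 drops from a triple to a double bond. Each product holds a ring of five atoms: O1, N3, C5, C4 and C7.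

The forecaster reasoned that the filled alkyne orbital would interact with the empty nitrone orbital. It thought that the empty orbital would sit mainly on C5 and that the methyl group would polarise the filled orbital toward C7. Pairing the two large lobes should join C5 to C7. The forecaster argued that the phenyl on C5 and the methyl on C4 would be pushed together on the rival path. It reasoned that the small oxygen would accept the methyl-bearing carbon easily. The forecaster expected that the substituted carbon at oxygen path would have the lower barrier.

The level is ωB97M-V/def2-TZVP//B3LYP-D3(BJ)/def2-SVP in the gas phase, the energies are given in electronic energy and a barrier is counted from the separated molecules, unless something else is named. The blind forecast that the substituted carbon at oxygen path would have the lower barrier does not hold: the barrier in electronic energy above the separated molecules at ωB97M-V/def2-TZVP//B3LYP-D3(BJ)/def2-SVP in the gas phase on the substituted carbon at carbon path, 17.5 kcal/mol, and that on the substituted carbon at oxygen path, 16.9 kcal/mol, are about the same. Side by side, the barrier in electronic energy above the separated molecules at ωB97M-V/def2-TZVP//B3LYP-D3(BJ)/def2-SVP in the gas phase of the substituted carbon at oxygen path and that of the substituted carbon at carbon path lie 0.6 kcal/mol apart, which counts as about the same. On the choice of ring product, the substituted carbon at oxygen path and the substituted carbon at carbon path lie too close to name a winner.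

What do the two transition states look like? For these structures, the bond orders are of Wiberg's kind, in the IAO basis and the charges are IAO charges, at B3LYP-D3(BJ)/def2-SVP. Take the new bonds in turn: C5-C4 stands at 33% of its change in bond order at the transition state of the substituted carbon at carbon path, and O1-C7 stands at 34% of its change in bond order. O1-C7 and C5-C4 are about equally far along at the transition state of the substituted carbon at carbon path. Then the other transition state: C5-C7 stands at 36% of its change in bond order at the transition state of the substituted carbon at oxygen path, and O1-C4 stands at 30% of its change in bond order. Across the pair, the transition state is early in both paths.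

Next, the charges on the reacting atoms. At the phenyl-bearing carbon, the charge on C5 at the transition state of the substituted carbon at carbon path, -0.04 e, and that at the transition state of the substituted carbon at oxygen path, -0.03 e, are about the same. Beside it stand -0.42 e on O1 at the transition state of the substituted carbon at carbon path and -0.44 e on O1 at the transition state of the substituted carbon at oxygen path. The alkyne carbons carry -0.08 e on C4 at the transition state of the substituted carbon at carbon path and -0.16 e on C7. In the other transition state they carry 0.04 e on C4 at the transition state of the substituted carbon at oxygen path and -0.27 e on C7.

Turning to the two ring products, the reaction energy in electronic energy between the separate, relaxed molecules of the two sides at ωB97M-V/def2-TZVP//B3LYP-D3(BJ)/def2-SVP in the gas phase on the substituted carbon at carbon path, -45.3 kcal/mol, is higher than that on the substituted carbon at oxygen path, -47.8 kcal/mol. One last look at the barriers: the barrier in electronic energy above the separated molecules at B3LYP-D3(BJ)/def2-SVP in the gas phase on the substituted carbon at carbon path, 13.3 kcal/mol, and that on the substituted carbon at oxygen path, 12.9 kcal/mol, are about the same.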